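Start with the bonds, and keep your eye on them all the way: two new bonds have to be made in `O=C(C(F)(F)F)[C:1]#[N+:2][S-:5].CO[C@@H](C)[CH:6]=[O:9]>>CO[C@@H](C)[C@H:6]1[C:1](C(=O)C(F)(F)F)=[N:2][S:5][O:9]1`, namely C1-C6 and S5-O9. As drawn, from left to right, this step is a 1,3-dipolar cycloaddition of a nitrile sulfide to a carbonyl group. This way round is computed here as a rival to the other one; whether partners of these two kinds take it in an experiment is not said here.

Now read the structures with me. What do you see on the left? In the first partner, C1 is triply bonded to N2, and N2 is bonded to S5. N2 carries a positive formal charge and S5 a negative one. C1 also bears a carbonyl group, and that carbonyl group bears a trifluoromethyl group. In the second partner, C6 is the aldehyde carbon, doubly bonded to O9 and still carrying its hydrogen. The carbon next to C6 is a stereocentre with a methoxy group and a methyl group on it.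

And on the right? C1 is bonded to C6, and S5 is bonded to O9. Read round the new ring and you pass O9, C6, C1, N2 and S5, then come back to O9. The drawn product holds a five-membered ring. C1-N2 is drawn double there, and C6-O9 drops to a single bond. N2 and S5 carry no formal charge on this side. C6 is a new stereocentre, and the carbonyl group on C1 is drawn the same on both sides.

Now to the calculation: the level is B3LYP-D3(BJ)/def2-SVP in the gas phase and the energies are given in electronic energy, unless something else is named; a barrier is counted from the complex of the two partners. Also, bond orders are Wiberg bond orders in the IAO basis. The path has a single stage.

Put your eye on C1 and C6, and on S5 and O9: at 4% of the stretch of the path in which the bonds change the electronic energy at B3LYP-D3(BJ)/def2-SVP in the gas phase is 6.3 kcal/mol above the complex of the two partners, with C1-C6 at 2.52 Å (bond order 0.06), S5-O9 at 2.77 Å (0.05).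

Where does the transition state lie? The transition state comes at 47% of the stretch of the path in which the bonds change. And how high is it? The calculation finds a barrier of 16.5 kcal/mol in electronic energy above the complex of the two partners at B3LYP-D3(BJ)/def2-SVP in the gas phase. Right beside it stands a barrier of 16.3 kcal/mol in electronic energy above the complex of the two partners at ωB97M-V/def2-TZVP//B3LYP-D3(BJ)/def2-SVP in the gas phase. How far have the two forming bonds come at that saddle point? The two forming bonds have made 39% of their change in bond order at the transition state, on average: by that measure (under 40% early, over 60% late) it is early; where it lies on the way, in per cent of the stretch, is another measure.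

Now look again at the same two pairs of atoms, C1 with C6 and S5 with O9: at 76% of the stretch of the path in which the bonds change the electronic energy at B3LYP-D3(BJ)/def2-SVP in the gas phase is 6.6 kcal/mol above the complex of the two partners, with C1-C6 at 1.62 Å (bond order 0.86), S5-O9 at 2.20 Å (0.60).

Mind this: the point at 76% of that stretch is not the path's end: its energy stands 18.5 kcal/mol above the minimum at the product end of the path. For the whole step, you get a reaction energy in electronic energy between the minima at the two ends of the path at B3LYP-D3(BJ)/def2-SVP in the gas phase that comes to -11.9 kcal/mol. With the geometries unchanged, a better level, ωB97M-V/def2-TZVP, gives this step a reaction energy of -27.8 kcal/mol.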